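I take the bonds straight from the drawing, `COc1ccc([C:5]#[N+:7][C-:6](C)[C:8](C)=[O:4])cc1>>COc1ccc(-[c:5]2[n:7][c:6](C)[c:8](C)[o:4]2)cc1`. One bond has to be made: C5-O4. No bond has to break outright. C8-O4 drops to a single bond. C6-C8 rises to a double bond. C5-N7 is drawn triple on the left and stands in a ring on the right.

Now the atoms. On the left, N7 carries the positive charge and C6 the negative one. C5 bears the methoxyphenyl group, and C6 and C8 each bear a methyl group. On the right, both charges are gone. O4 bonds to C5, so a five-membered ring closes: O4, C5, N7, C6, C8.

The step drawn here, read from left to right, is a ring closure of a C-acyl nitrile ylide to an oxazole.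

That settles the structures. Three questions stay open. How high is the barrier? What does the reaction energy come to? How far do these numbers differ from level to level?

The saddle point and the minima on both sides were optimised at B3LYP-D3(BJ)/def2-SVP. Every other level is a single point on those geometries.

Energies are given in electronic energy at B3LYP-D3(BJ)/def2-SVP in the gas phase and a barrier is counted from the reactant at its lowest located minimum, unless something else is named.

I start at the level of the geometries. The step has a barrier of 1.6 kcal/mol in electronic energy above the reactant at its lowest located minimum at B3LYP-D3(BJ)/def2-SVP in the gas phase. At the other end of the path stands a reaction energy that comes to -44.3 kcal/mol in electronic energy between the reactant and the product, each at its lowest located minimum at B3LYP-D3(BJ)/def2-SVP in the gas phase.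

I take B3LYP/6-31G(d) next. Here the step has a barrier of 2.0 kcal/mol in electronic energy above the reactant at its lowest located minimum at B3LYP/6-31G(d)//B3LYP-D3(BJ)/def2-SVP in the gas phase. Its end of the path stands at a reaction energy that comes to -45.6 kcal/mol in electronic energy between the reactant and the product, each at its lowest located minimum at B3LYP/6-31G(d)//B3LYP-D3(BJ)/def2-SVP in the gas phase. How far is that barrier from the one I started with? Going from B3LYP-D3(BJ)/def2-SVP to B3LYP/6-31G(d)//B3LYP-D3(BJ)/def2-SVP, in electronic energy in the gas phase, moves the barrier, counted from the reactant at its lowest located minimum, by 0.4 kcal/mol: the two values count as about the same.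

Then I turn to M06-2X/6-311+G(d,p). The step has a barrier of 2.3 kcal/mol in electronic energy above the reactant at its lowest located minimum at M06-2X/6-311+G(d,p)//B3LYP-D3(BJ)/def2-SVP in the gas phase. The end of the path stands at a reaction energy that comes to -50.2 kcal/mol in electronic energy between the reactant and the product, each at its lowest located minimum at M06-2X/6-311+G(d,p)//B3LYP-D3(BJ)/def2-SVP in the gas phase. I ask the same question of this barrier. Going from B3LYP-D3(BJ)/def2-SVP to M06-2X/6-311+G(d,p)//B3LYP-D3(BJ)/def2-SVP, in electronic energy in the gas phase, moves the barrier, counted from the reactant at its lowest located minimum, by 0.7 kcal/mol: the two values count as about the same.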